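`FC(F)(F)c1cccc([C:8]2=[CH:9][CH:4]=[CH:2][C@@H:1]2[SiH3:5])c1`

The bond Si5-C8 has to be made and the bond Si5-C1 has to be broken in the reaction `FC(F)(F)c1cccc([C:8]2=[CH:9][CH:4]=[CH:2][C@@H:1]2[SiH3:5])c1>>FC(F)(F)c1cccc([C@@:8]2([SiH3:5])[CH:9]=[CH:4][CH:2]=[CH:1]2)c1`. As drawn, from left to right, this step is a [1,5]-sigmatropic shift of a silyl group around a cyclopentadiene ring. The reactant is a cyclopentadiene whose five-membered ring is built from the carbons C8, C9, C4, C2 and C1. Its ring double bonds are C8-C9 and C4-C2, while C9-C4 and C1-C2 are drawn as single bonds. C1 is the saturated ring carbon: it carries one hydrogen and the silyl group, whose silicon atom, Si5, bears three hydrogens. C8 is bonded directly to C1 and carries no hydrogen. Its substituent is a phenyl ring with a trifluoromethyl group meta to the point of attachment, called the aryl group here. C9, C4 and C2 each carry one hydrogen.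

The product is again a cyclopentadiene, made up of the same five ring carbons. C8 is now the saturated ring carbon, and it carries the aryl group and the silyl group on one atom. C1 has become an unsaturated ring carbon with its one hydrogen. The ring double bonds of the product are C9-C4 and C1-C2.

Reading from one structure to the other gives the account of the step. Si5 moves from C1 to the adjacent ring carbon C8: Si5-C8 forms and Si5-C1 breaks, so one bond to silicon replaces another. The ring double bonds change places in the same step. C1-C2 rises to a double bond, C9-C4 rises to a double bond, C8-C9 drops to a single bond and C4-C2 drops to a single bond. Of the two carbons that exchange Si5, C1 bears a hydrogen on both sides of the arrow, and C8 bears the aryl group on both sides of the arrow. Their ring neighbours, C2 beside C1 and C9 beside C8, each bear one hydrogen in both structures.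

How far a bond has come means the share that it has made of its change in Wiberg bond order between the path's two ends; energies are electronic, at B3LYP-D3(BJ)/def2-SVP, in the gas phase, counted from the minimum at the reactant end of the path. 17.3 kcal/mol is the barrier, +7.7 kcal/mol the reaction energy. At the saddle point Si5-C8 measures 2.16 Å (bond order 0.41) and Si5-C1 measures 2.18 Å (bond order 0.40). There the two forming and breaking bonds have come 54% of their way on the mean; in its class, 152 steps computed alike, the median is 51% and eight of ten lie between 49% and 54%: this step lies at the upper edge of that span, within a point of its end. Halved at the median of their reaction energies, +1.4 kcal/mol, these steps show a median of 50% at the saddle points of the half with the lower reaction energies and of 52% in the other half: in this class the bonds have come less far at the saddle points of the steps with the lower reaction energies; this step is of the half with the higher reaction energies. The 87 classes computed alike, cut in three by their median reaction energies: in the most downhill third (-107.9 kcal/mol to -31.5 kcal/mol) the classes' saddle points lie at a median of 27%, in the middle third at 39%, in the third at the uphill end (-9.5 kcal/mol to +39.7 kcal/mol) at 51%; this step's class, at +1.4 kcal/mol, is of the last third; for related steps textbooks know this direction, the more downhill the earlier the saddle point, as the Hammond postulate. In this step's class the bonds have come within 3 points of the class's median in eight of ten or more of the steps: so much to allow for on a next step of the class; less far the lower that next step's reaction energy.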